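In `CC(C)C[C:3](=[CH2:2])[CH2:9][Se@:8](C)=[O:1]>>CC(C)C[C:3]([CH2:2][O:1][Se:8]C)=[CH2:9]`, the bond to be made is C2-O1 and the bond to be broken is C9-Se8. The step drawn here, read from left to right, is a [2,3]-sigmatropic rearrangement of an allylic sulfoxide or selenoxide (the Mislow-Evans type). The reactant `[CH2:2]=[C:3](CC(C)C)[CH2:9][Se@:8](C)=[O:1]` is an allylic selenoxide, and its selenium atom Se8 is drawn as a stereocentre. Se8 carries three groups: a methyl group, the oxygen O1 by a double bond, and the allyl unit through the methylene carbon C9. C9 is joined to C3, and C3 is joined to the terminal methylene carbon C2 by a double bond. C2 and C9 each bear two hydrogens. The remaining substituent on C3 is an isobutyl group, attached through its own methylene carbon. Neither this group nor the methyl group on Se8 has a bond that changes. In the reactant, O1 and C2 are unbonded and stand four bonds apart along the chain O1, Se8, C9, C3, C2. At the saddle point, these reacting atoms form a ring of five atoms. Three further bonds change their order as drawn. C3-C9 rises to a double bond. C2-C3 drops to a single bond. Se8-O1 drops to a single bond. In the product `[CH2:9]=[C:3]([CH2:2][O:1][Se:8]C)CC(C)C`, an isomer of the reactant, C2 now bears O1 and the terminal methylene carbon is C9. C3 keeps the isobutyl group, and Se8 now bears O1 and the methyl group, with no stereocentre drawn. Both barriers are electronic energies in the gas phase, counted from the reactant at its lowest located minimum, on geometries from B3LYP-D3(BJ)/def2-SVP. From B3LYP-D3(BJ)/def2-SVP to B3LYP-D3(BJ)/def2-TZVP this step's barrier goes from 11.4 kcal/mol to 12.8 kcal/mol: by +1.4 kcal/mol. Over 99 steps of the class, computed alike, that change has a median of +5.9 kcal/mol; its middle eight tenths run from +2.4 kcal/mol to +7.2 kcal/mol: this step lies under the lower end of that span. For a next step of this class computed alike: add the class's median to the barrier at B3LYP-D3(BJ)/def2-SVP and allow for 3.5 kcal/mol: in eight of ten or more of these steps the sum lay that near the barrier at B3LYP-D3(BJ)/def2-TZVP. This step's own sum, 17.3 kcal/mol, misses its barrier at B3LYP-D3(BJ)/def2-TZVP by 4.5 kcal/mol: more than the allowance; taken as it is, the barrier at B3LYP-D3(BJ)/def2-SVP misses that at B3LYP-D3(BJ)/def2-TZVP by 1.4 kcal/mol; this step is itself among the 99 steps counted.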